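`FC(F)(F)[C:7]#[N+:2][O-:6].COC(=O)[C:5]#[C:3]C(F)(F)F`

Student: If I quote a barrier for this cycloaddition, what does it come to at each of the levels tried?

Tutor: Begin with the ring in which the bonds change. At the saddle point the reacting atoms C7, N2, O6, C5 and C3 form a ring of five atoms. Three of them come from `FC(F)(F)[C:7]#[N+:2][O-:6]`, where C7 carries a trifluoromethyl group and O6 bears the formal negative charge next to the positively charged N2. The other two are the alkyne carbons of `COC(=O)[C:5]#[C:3]C(F)(F)F`, with the methyl ester on C5 and a trifluoromethyl group on C3. Two bonds form: C7-C3 is a new bond between carbons, and O6-C5 closes between oxygen and carbon. What comes out is `COC(=O)[c:5]1[o:6][n:2][c:7](C(F)(F)F)[c:3]1C(F)(F)F`, whose drawn ring holds the same five atoms, with the two trifluoromethyl groups on neighbouring carbons and the ester beside the oxygen.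

Before any energy, a word on conventions: the level is B3LYP-D3(BJ)/def2-SVP in the gas phase and the energies are given in electronic energy, unless something else is named; a barrier is counted from the separated molecules. The saddle point and the minima on both sides were optimised there, and every other level is a single point on those structures. What is open, then? How high is the barrier at the geometry's own level, what does each other level give, and what is the part of the dispersion term?

To start, the step has a 6.7 kcal/mol barrier in electronic energy above the separated molecules at B3LYP-D3(BJ)/def2-SVP in the gas phase. Beside it stands a 13.2 kcal/mol barrier in electronic energy above the separated molecules at B3LYP/def2-SVP//B3LYP-D3(BJ)/def2-SVP in the gas phase. Next in the row of names comes an 8.8 kcal/mol barrier in electronic energy above the separated molecules at M06-2X/6-31G(d)//B3LYP-D3(BJ)/def2-SVP in the gas phase. After that the calculation finds a 13.7 kcal/mol barrier in electronic energy above the separated molecules at M06-2X/def2-TZVP//B3LYP-D3(BJ)/def2-SVP in the gas phase. The row closes with a 12.5 kcal/mol barrier in electronic energy above the separated molecules at ωB97X-D/6-311+G(d,p)//B3LYP-D3(BJ)/def2-SVP in the gas phase.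

The reaction energies get a paragraph of their own. The opening entry is a reaction energy of -88.2 kcal/mol in electronic energy between the separate, relaxed molecules of the two sides at B3LYP-D3(BJ)/def2-SVP in the gas phase. Then come a reaction energy of -81.0 kcal/mol in electronic energy between the separate, relaxed molecules of the two sides at B3LYP/def2-SVP//B3LYP-D3(BJ)/def2-SVP in the gas phase and a reaction energy of -98.6 kcal/mol in electronic energy between the separate, relaxed molecules of the two sides at M06-2X/6-31G(d)//B3LYP-D3(BJ)/def2-SVP in the gas phase. The list ends with a reaction energy of -88.8 kcal/mol in electronic energy between the separate, relaxed molecules of the two sides at M06-2X/def2-TZVP//B3LYP-D3(BJ)/def2-SVP in the gas phase and a reaction energy of -88.9 kcal/mol in electronic energy between the separate, relaxed molecules of the two sides at ωB97X-D/6-311+G(d,p)//B3LYP-D3(BJ)/def2-SVP in the gas phase.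

Now the shifts, in the same order. As for dispersion, at B3LYP-D3(BJ)/def2-SVP, in electronic energy, the D3(BJ) dispersion term lowers the barrier, counted from the separated molecules, by 6.5 kcal/mol. Going from B3LYP-D3(BJ)/def2-SVP to M06-2X/6-31G(d)//B3LYP-D3(BJ)/def2-SVP, in electronic energy in the gas phase, raises the barrier, counted from the separated molecules, by 2.1 kcal/mol. Going from B3LYP-D3(BJ)/def2-SVP to M06-2X/def2-TZVP//B3LYP-D3(BJ)/def2-SVP, in electronic energy in the gas phase, raises the barrier, counted from the separated molecules, by 7.0 kcal/mol. Going from B3LYP-D3(BJ)/def2-SVP to ωB97X-D/6-311+G(d,p)//B3LYP-D3(BJ)/def2-SVP, in electronic energy in the gas phase, raises the barrier, counted from the separated molecules, by 5.7 kcal/mol.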